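On the left of `COc1ccc([S@:7](=O)[O:3][C:6](C)(C)[C:5]#[CH:4])cc1>>COc1ccc([S:7](=O)([CH:4]=[C:5]=[C:6](C)C)=[O:3])cc1`, two methyl groups sit on C6, which also carries O3 and the alkyne carbon C5, and one hydrogen sits on the alkyne terminus C4. Bonded to O3 stands S7, the sulfinyl sulfur, which bears a doubly bonded oxygen and an aryl ring with a methoxy group para to the sulfur; S7 is a stereocentre as drawn. As drawn, from left to right, this step is a [2,3] rearrangement of a propargyl sulfinate to an allenyl sulfone. The chain of reacting atoms runs S7, O3, C6, C5, C4, and the new bond joins its two ends: C4-S7 forms, and C6-O3 breaks. O3-S7 rises to a double bond. C5-C6 rises to a double bond as well, and C4-C5, drawn triple on the left, is drawn double on the right. The product has a sulfone sulfur bearing two doubly bonded oxygens, the aryl ring and C4 of a new allene; C4 bears S7 and its hydrogen, and C6, at the other end of the allene, bears the two methyl groups. At the saddle point the reacting atoms form a ring of five atoms. Barriers from the reactant at its lowest located minimum, in electronic energy, in the gas phase, on geometries optimised at B3LYP-D3(BJ)/def2-SVP. At B3LYP-D3(BJ)/def2-SVP this step's barrier is 29.7 kcal/mol, at ωB97M-V/def2-TZVP 26.4 kcal/mol: a move by -3.3 kcal/mol. Computed alike, 85 steps of its class show a median move of -4.6 kcal/mol; eight of ten moves range from -6.4 kcal/mol to +0.5 kcal/mol: this step lies inside that span. The median move of the class, -4.6 kcal/mol, falls short of the allowance in size, so the allowance weighs more; for a next step computed alike, put the ωB97M-V/def2-TZVP barrier at the B3LYP-D3(BJ)/def2-SVP barrier plus the class's median, allowance 5.1 kcal/mol: eight of ten or more of the counted steps lay inside. Left as they are, this step's two barriers are 3.3 kcal/mol apart; the sum with the median, 25.1 kcal/mol, is 1.3 kcal/mol off, within the allowance. This step is one of the 85 steps counted.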